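`C[C:4](C)=[S+:9][O-:6].C[C:5]#[CH:2]>>C[C:4]1(C)[S:9][O:6][C:5](C)=[CH:2]1`

`C[C:4](C)=[S+:9][O-:6].N#Cc1cccc([C:5]#[CH:2])c1>>C[C:4]1(C)[S:9][O:6][C:5](c2cccc(C#N)c2)=[CH:2]1`

Taken from left to right as drawn, each of the two reactions is a 1,3-dipolar cycloaddition of a sulfine (a thiocarbonyl oxide) to an alkyne.

The single change between the two structures is the group on C5: a methyl group in the methyl member, a 3-cyanophenyl group in the 3-cyanophenyl member. On the left-hand side of each reaction stand two molecules. One is the sulfine, in which C4 carries two methyl groups and is doubly bonded to S9; S9 is drawn with a positive formal charge and is joined to O6, drawn with a negative one. The other is the alkyne, with a triple bond C2-C5, a hydrogen on C2 and the varied group on C5. On the right-hand side stands one neutral molecule, built on a five-membered ring of C4, S9, O6, C5 and C2. Two bonds are new there: C4-C2 forms, and O6-C5 forms. C4-S9 drops to a single bond, and C2-C5 is drawn as a double bond in the ring. No pair of atoms bonded on the left-hand side is parted on the right-hand side. The varied group sits on C5 on each side, directly on an atom whose bonds change: an alkyne carbon on the left, the ring carbon bonded to O6 on the right. In the 3-cyanophenyl member a phenyl ring carbon is bonded to C5, and the cyano group stands further off, at the meta position of that phenyl ring.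

A difference of 1.0 kcal/mol or less is too close to call; above that, the lower reaction energy is the more negative or less positive one; neither the kind of energy nor the level changes: each number is an electronic reaction energy at B3LYP-D3(BJ)/def2-SVP; a reaction energy is, for both members, the difference between the separate, relaxed molecules of the two sides, left-hand side subtracted from right-hand side; the four numbers rest on the structures optimised in the gas phase. The methyl member's reaction energy in the gas phase amounts to -59.7 kcal/mol, the 3-cyanophenyl member's to -60.4 kcal/mol: too close to call, the difference being 0.7 kcal/mol. The reaction energies in a conductor-like polarizable continuum model of acetonitrile are -54.2 kcal/mol (the methyl member) and -55.3 kcal/mol (the 3-cyanophenyl member), so that the 3-cyanophenyl member lies 1.1 kcal/mol lower. Subtracting the methyl member's reaction energy from the 3-cyanophenyl member's gives the energy of a formal exchange: the 3-cyanophenyl member's reaction forwards, the methyl member's backwards. Between the gas phase and the conductor-like model of acetonitrile the shifts in reaction energy are +5.5 kcal/mol for the methyl member, +5.1 kcal/mol for the 3-cyanophenyl member; the difference was -0.7 kcal/mol and becomes -1.1 kcal/mol: a change of 0.4 kcal/mol. Within the class (566 counted pairs from 461 reactions), a pair's difference changes by a median of 0.5 kcal/mol, against 4.7 kcal/mol for a reaction energy alone, both as sizes; in eight pairs out of ten the change is 1.0 kcal/mol or less; ranking is possible in the gas phase for 435 pairs: in the conductor-like model of acetonitrile the ranking comes out the same in 411, opposite in 1, too close to call in 23; the pairs counted for the class include this pair. For one more pair from the class, the difference in the gas phase serves as the estimate in the conductor-like model of acetonitrile, to within 1.0 kcal/mol eight times out of ten; the lower member stays the lower in 411 of 435 pairs that can be ranked; single reaction energies are shifted at least twice as much, 4.7 kcal/mol against 0.5 kcal/mol in the median; the accuracy of the continuum model is not what these counts test. This pair: a change of 0.4 kcal/mol in the difference, within the 1.0 kcal/mol that covers eight pairs in ten; and a ranking is possible in the conductor-like model of acetonitrile (the 3-cyanophenyl member lower) but not in the gas phase.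

How often such an estimate holds was counted on some computed cases of the class; for further cases it may hold less often.

The def2-SVP basis is too small for the bonds of oxidised sulfur. The gas-phase reaction energies are better taken from ωB97M-V/def2-TZVP, which on the same geometries gives -48.9 kcal/mol for the methyl member and -49.1 kcal/mol for the 3-cyanophenyl member.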